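Which bonds have to be made and broken in `N#Cc1cccc([C@H:3]2[CH:4]=[CH:7][CH2:6][N:2]=[N:1]2)c1>>N#Cc1cccc(/[CH:3]=[CH:4]/[CH:7]=[CH2:6])c1.[N:2]#[N:1]`? As drawn, from left to right, this step is a retro-Diels-Alder loss of dinitrogen from a 3,6-dihydropyridazine to a diene. Start with the reactant: what do you see? You see a six-membered ring of C3, C4, C7, C6, N2 and N1, with one double bond between C4 and C7 and another between N2 and N1. Which bonds break? Two: C3-N1 and C6-N2, the bonds that hold the nitrogen pair to the carbons. Does any new bond join two atoms that were apart? No. Along the carbon chain, C3-C4 rises to a double bond, C7-C6 rises to a double bond, and C4-C7 drops to a single bond, while N2-N1 rises to a triple bond. What sits at the reacting atoms? C3 is a stereocentre in the reactant and carries one hydrogen and a benzene ring, whose cyano group stands meta to C3. C6 carries two hydrogens and becomes the methylene end of the diene. You end with two molecules: dinitrogen from N1 and N2, and a diene whose C3-C4 double bond is drawn trans. Every barrier is taken from the reactant at its lowest located minimum; every barrier here is an electronic energy at B3LYP-D3(BJ)/def2-SVP; nothing was optimised in a solvent model: the gas-phase geometries are kept, and the energy in such a model is computed on them as they are. For this step the calculation gives a barrier of 6.1 kcal/mol in the gas phase and of 6.7 kcal/mol in a conductor-like polarizable continuum model of acetonitrile: the change of medium shifts the barrier by +0.6 kcal/mol. With 345 steps of this class counted, a median shift of +1.9 kcal/mol is found, and a span of +0.8 kcal/mol to +2.3 kcal/mol for eight of ten; this step belongs to those counted and lies below that span. When a further step of the class is taken up, to get the barrier in the conductor-like model of acetonitrile, add 1.9 kcal/mol to the one in the gas phase, the margin being 1.1 kcal/mol (so far does the span reach from its median); the margin tells how well the one medium's barrier can stand in for the other's, nothing on the continuum model's accuracy; at 1.1 kcal/mol the margin is over half of the median's 1.9 kcal/mol: the rule says which way the barrier shifts rather than how far. With this step's own numbers the rule reads 6.1 kcal/mol plus 1.9 kcal/mol, or 8.0 kcal/mol, beside 6.7 kcal/mol computed in the conductor-like model of acetonitrile, a distance of 1.3 kcal/mol, outside the margin; the barrier in the gas phase, left as it is, lies 0.6 kcal/mol from the value computed in the conductor-like model of acetonitrile: nearer than the rule's estimate.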